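`COc1ccccc1[C@@H:2]1[CH2:1][C:4](=O)[O:5]1`

A benzene ring carrying a methoxy group stands on C2 in the reaction as drawn, `COc1ccccc1[C@@H:2]1[CH2:1][C:4](=O)[O:5]1>>COc1ccccc1[CH:2]=[CH2:1].O=[C:4]=[O:5]`.

As drawn, from left to right, this step is a loss of carbon dioxide from a beta-lactone ([2+2] cycloreversion to an alkene).

What is the reactant? The molecule `COc1ccccc1[C@@H:2]1[CH2:1][C:4](=O)[O:5]1` is the beta-lactone, and its ring holds four atoms: C1, C2, C4 and O5. C4 is the carbonyl carbon of the ester group, doubly bonded to an oxygen outside the ring, and O5 is the ester oxygen inside the ring. Four single bonds close this ring: C1-C2, C2-O5, O5-C4 and C1-C4.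

What sits at each atom of that ring? C2 is a benzylic carbon. It bears one hydrogen and the aryl group, and it is the one stereocentre of the molecule. The methoxy group stands on the benzene carbon next to the one bonded to C2, ortho to that link. C1 is a methylene carbon with two hydrogens, placed between C2 and the carbonyl carbon C4.

Which bonds are lost? Two single bonds of the ring break: C1-C4, which joins the methylene carbon to the carbonyl carbon, and C2-O5, which joins the benzylic carbon to the ring oxygen. These two bonds share no atom.

What becomes of the other two ring bonds? C1-C2 rises to a double bond, and O5-C4 rises to a double bond. The ring atoms thus divide into two pairs, C1 with C2 and C4 with O5.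

What is new in the products? The alkene `[CH2:1]=[CH:2]c1ccccc1OC` has a vinyl group on the benzene ring: C2 now bears one hydrogen and the aryl group, C1 bears two hydrogens at the end of the new double bond, and the stereocentre is gone. In `O=[C:4]=[O:5]`, C4 now bears two doubly bonded oxygens, O5 and the carbonyl oxygen of the reactant, and has no bond to carbon.

B3LYP-D3(BJ)/def2-SVP for energies, geometries and harmonic frequencies alike, an ideal gas at 298.15 K and 1 atm; in this class one molecule passes through the saddle point, and barriers count from the reactant at its lowest located minimum. Added here are the changes in zero-point energy and thermal enthalpy and the entropy term, which is minus the temperature times the change in entropy. This reaction's barrier: 31.1 kcal/mol in electronic energy, 28.0 kcal/mol in free energy; the correction is -3.1 kcal/mol. By itself the entropy term is -1.1 kcal/mol: on one molecule's way to the saddle point, translation and nearly all rotation stay as they were. Over 170 counted reactions of the class: a median of -2.9 kcal/mol, -3.4 kcal/mol to -2.3 kcal/mol for four in five; here it lies inside that range. Taking 2.9 kcal/mol off the electronic barrier of each of these reactions gave the one in free energy to within 0.6 kcal/mol in at least four cases in five: the margin to keep. Here: 31.1 kcal/mol less 2.9 kcal/mol leaves 28.2 kcal/mol, against 28.0 kcal/mol computed: 0.2 kcal/mol apart, inside the margin. B3LYP-D3(BJ)/def2-SVP puts this step's electronic barrier too low: on the same geometries ωB97M-V/def2-TZVP gives 38.3 kcal/mol.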